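The bonds to be made and broken are read from the reaction `O=c1o[cH:1][cH:7][cH:3][cH:8]1.CN(C)C(=O)[C:5](C)=[CH2:2]>>CN(C)C(=O)[C@:5]1(C)[C@H:8]2C(=O)O[C@H:1]([CH:7]=[CH:3]2)[CH2:2]1`: C8-C5 and C1-C2 form, and no bond breaks. The step drawn here, read from left to right, is a Diels-Alder reaction of a 2-pyrone with an alkene. The pyrone is a six-membered ring of five carbons and one oxygen. Its ring oxygen is joined to C1 on one side and to the lactone carbonyl carbon on the other, and that carbonyl carbon is joined to C8. The four carbons C1, C7, C3 and C8 make up the diene, each with one hydrogen, and are drawn with double bonds C1-C7 and C3-C8. The alkene partner has a methylene end, C2, and a substituted end, C5, which carries a methyl group and the dimethylamide group, attached through its carbonyl carbon. In the same step, C7-C1 drops to a single bond, C8-C3 drops to a single bond, C5-C2 drops to a single bond, and C3-C7 rises to a double bond. The product contains a new six-membered carbocycle, C1, C7, C3, C8, C5 and C2, and the lactone link of carbonyl carbon and oxygen now spans C8 and C1. C5 now bears four carbons: the methyl carbon, the amide carbonyl carbon, C2 and C8. C8 bears one hydrogen, the lactone carbonyl carbon, C3 and C5. C1 bears one hydrogen, the ring oxygen, C7 and C2. C2 is a methylene group between C1 and C5. Counted from the separated molecules: electronic energies, gas phase, geometries from B3LYP-D3(BJ)/def2-SVP throughout. The barrier of this step: 31.5 kcal/mol at B3LYP/def2-SVP; 19.1 kcal/mol at B3LYP-D3(BJ)/def2-SVP; the move, -12.4 kcal/mol. For that change the class's median is -12.4 kcal/mol over 180 steps computed alike; eight of ten lie between -13.5 kcal/mol and -11.0 kcal/mol; this step lies inside that span. Add the class's median to a barrier at B3LYP/def2-SVP: in eight of ten or more of these steps the sum lay within 1.4 kcal/mol of the barrier at B3LYP-D3(BJ)/def2-SVP; on a next step of the class allow for as much. This step's own barriers, 31.5 kcal/mol at B3LYP/def2-SVP and 19.1 kcal/mol at B3LYP-D3(BJ)/def2-SVP, differ by 12.4 kcal/mol; once the median is added the distance is 0.0 kcal/mol (the sum: 19.1 kcal/mol): within the allowance. The 180 steps counted include this step.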